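Which groups sit on or next to the reacting atoms? The reaction as drawn is `COC(=O)c1ccc([C:9]2=[CH:11][CH2:8][CH:10]=[CH:1][CH2:4]2)cc1>>COC(=O)c1ccc(-[c:9]2[cH:11][cH:8][cH:10][cH:1][cH:4]2)cc1.[H][H]`. As drawn, from left to right, this step is a loss of dihydrogen from a cyclohexa-1,4-diene to an arene.

The reactant is a six-membered carbon ring with two double bonds and two methylene carbons, and those methylene carbons, C8 and C4, are the atoms that lose hydrogen. C8 bears H8 and a second hydrogen, and its ring neighbours are C11 and C10. C4 bears H4 and a second hydrogen, and its ring neighbours are C9 and C1. C9 carries the one substituent of the ring: a benzene ring with a methyl ester group at the position opposite C9. C11, C10 and C1 each bear one hydrogen.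

Which bonds break and which form? H8-C8 breaks, C4-H4 breaks, and H8-H4 forms: two bonds to carbon are lost, and one new bond joins the two hydrogens, which leave the ring as dihydrogen.

What happens to the carbon framework of the ring? In the reactant, C11-C9 and C1-C10 are drawn double, while C8-C11, C8-C10, C9-C4 and C4-C1 are drawn single. Each of these single bonds gains double-bond character.

What is new in the product? The six-membered ring is now a benzene ring, C8 and C4 each bear one hydrogen, and the molecule has two benzene rings joined through C9.

On geometries from B3LYP-D3(BJ)/def2-SVP throughout: electronic energies in the gas phase, with barriers from the reactant at its lowest located minimum. At B3LYP-D3(BJ)/def2-SVP this step's barrier is 46.2 kcal/mol, at B3LYP-D3(BJ)/def2-TZVP 46.3 kcal/mol: a move by +0.1 kcal/mol. The class's own record, 100 steps computed alike: a median move of +0.4 kcal/mol, eight of ten from +0.2 kcal/mol to +0.6 kcal/mol: this step lies under the lower end of that span. For a next step of this class computed alike, add the class's median to its barrier at B3LYP-D3(BJ)/def2-SVP and allow 0.2 kcal/mol either way for the barrier at B3LYP-D3(BJ)/def2-TZVP: it held in eight of ten or more of these steps. Left as it stands, this step's 46.2 kcal/mol at B3LYP-D3(BJ)/def2-SVP lies 0.1 kcal/mol from its barrier at B3LYP-D3(BJ)/def2-TZVP; the class's median added gives a sum of 46.6 kcal/mol, 0.3 kcal/mol away: outside the allowance; for this one step adding the median widens the miss. This step is itself among the 100 steps counted.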